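`CC[CH:3]=[C:7]=O.CC(C(C)C)=[C:6]=[O:1]`

Note to self, substituents first. C3 bears an ethyl group and one hydrogen, and the carbon next to C6 bears a methyl group and an isopropyl group. C7 and C6 are the central carbons of their ketene units, each with a double bond to an oxygen. Drawn out, the step is `CC[CH:3]=[C:7]=O.CC(C(C)C)=[C:6]=[O:1]>>CC[C@@H:3]1[C:7](=O)[O:1]/[C:6]1=C(/C)C(C)C`. The step drawn here, read from left to right, is a [2+2] cycloaddition of two ketenes to a 4-alkylidene beta-lactone (the diketene type).

The left side has two molecules. In `CC[CH:3]=[C:7]=O`, the ketene with the ethyl group, C3 is doubly bonded to C7. In `CC(C(C)C)=[C:6]=[O:1]`, the ketene with the methyl and isopropyl groups on its end carbon, C6 is doubly bonded to O1. The right side has one molecule, `CC[C@@H:3]1[C:7](=O)[O:1]/[C:6]1=C(/C)C(C)C`, and it contains a four-membered ring of C3, C7, O1 and C6. The new bonds are C3-C6 and C7-O1. Two bonds form and none breaks. C3-C7 drops to a single bond, and C6-O1 drops to a single bond. In the product, C7 is a carbonyl carbon, and O1 links it to C6. C6 has an exocyclic double bond to the carbon bearing the methyl and isopropyl groups. That double bond is drawn with defined stereochemistry, and C3 is drawn as a stereocentre.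

The two levels differ in how the energy is computed, not in the structures: the geometries are those of B3LYP-D3(BJ)/def2-SVP; electronic energies in the gas phase are used throughout; a reaction energy is the difference between the separate, relaxed molecules of the two sides. At M06-2X/def2-TZVP this step's reaction energy is -32.3 kcal/mol; at ωB97M-V/def2-TZVP it is -34.6 kcal/mol; the shift is -2.3 kcal/mol. In this class, with 134 steps counted, the shift has its median at -1.9 kcal/mol; -2.5 kcal/mol to -1.3 kcal/mol holds eight of ten; among those counted, this step lies inside that span. For a further step of this class, the class's rule gives that step's reaction energy at ωB97M-V/def2-TZVP as the one at M06-2X/def2-TZVP less 1.9 kcal/mol, usually to within 0.6 kcal/mol (how far that span reaches from its median); the margin tells how well the one level can stand in for the other in this class, not how accurate either is. Applied to this step, the rule turns -32.3 kcal/mol into -34.2 kcal/mol (less 1.9 kcal/mol), against -34.6 kcal/mol at ωB97M-V/def2-TZVP, a gap of 0.4 kcal/mol, inside the margin.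

How often such an estimate holds was counted on some computed cases of the class; for further cases it may hold less often.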